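The forecaster thought first of the skeleton: two small rings sharing one bond. I check that against the drawing, `C[C@:3]12NC[N@H+:5]1[CH-:4]2`. C3 carries the methyl group. C3, C4 and N5 make a ring of three atoms. C3 and N5 also sit in a ring of four atoms with the other nitrogen and a methylene group. N5 bears a formal positive charge and a hydrogen. C4 bears a formal negative charge. The two charges stand on neighbouring atoms.

Now the change. N5-C3 breaks. C3-C4 rises to a double bond. The product is `C[C:3]1=[CH:4][NH:5]CN1`, a ring of five atoms with no formal charge left. I commit to that reading and move on.

How did the forecaster get from here to its guesses? The forecaster reasoned that the lone pair on C4 would push toward C3 while the electrons of the shared bond would retire onto N5. It reasoned that both rings would open in one motion and that the charge separation would collapse. The forecaster assumed that the carbanion was already aligned with the breaking bond, so it expected no reorganisation beyond a stretch and some flattening. The forecaster concluded that the energy released would be very great and that the barrier should be very small. The forecaster inferred that such a step would have an early transition state, close in shape to the starting ring system. It expected the shared bond to be stretched there, yet short of full scission.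

Now the calculation, geometry before energy. The reacting atoms form a ring of three atoms at the saddle point, and the path has a single stage. The calculation gives N5-C3 measuring 1.49 Å at the reactant end of the path. At the saddle point it gives N5-C3 measuring 1.72 Å at the transition state. The vibration along the path shows a single imaginary frequency of 645i cm-1.

How far has the bonding gone? A word on definitions: the bond orders are of Wiberg's kind, in the IAO basis and the charges are IAO charges, at B3LYP-D3(BJ)/def2-SVP. The calculation gives N5-C3 with a bond order of 0.63 at the transition state and C3-C4 with a bond order of 1.22. On that scale, N5-C3 has covered 28% of the way to its product bond order. For the charges I take N5 alone. The calculation gives a charge of -0.17 e on N5 at the reactant end of the path. It then gives a charge of -0.24 e on N5 at the transition state.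

Now I need energies. The convention: barriers are counted from the minimum at the reactant end of the path; unless something else is named they are given in electronic energy, in the gas phase, at ωB97M-V/def2-TZVP//B3LYP-D3(BJ)/def2-SVP. For the climb, the calculation gives a 6.6 kcal/mol barrier in electronic energy above the minimum at the reactant end of the path at ωB97M-V/def2-TZVP//B3LYP-D3(BJ)/def2-SVP in the gas phase. I check the other functionals too: on this one geometry the barrier in electronic energy above the minimum at the reactant end of the path in the gas phase comes to 5.8 kcal/mol at B3LYP-D3(BJ)/def2-SVP, 7.4 kcal/mol at M06-2X/def2-TZVP and 6.6 kcal/mol at ωB97M-V/def2-TZVP. For the whole step the calculation gives a reaction energy of -78.1 kcal/mol in electronic energy between the minima at the two ends of the path at ωB97M-V/def2-TZVP//B3LYP-D3(BJ)/def2-SVP in the gas phase.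

Now the verdicts, one at a time. On the height of the climb: the blind forecast of 5.0 kcal/mol for the barrier in electronic energy above the minimum at the reactant end of the path at ωB97M-V/def2-TZVP//B3LYP-D3(BJ)/def2-SVP in the gas phase came out 1.6 kcal/mol too low, which counts as a hit. On the place of the saddle point along the path: the blind forecast that the transition state would be early holds: this is an early transition state. On the breaking bond: the blind forecast of 1.85 Å for N5-C3 at the transition state came out 0.13 Å too long, which counts as a hit.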